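`CO[C:8]([N-:2][N+:1]#[C:5]C)=[O:7]`

The one bond to be made is C5-O7, the bonds that change their order are N2-C8, C5-N1 and C8-O7, and all four stand in the reaction `CO[C:8]([N-:2][N+:1]#[C:5]C)=[O:7]>>CO[c:8]1[n:2][n:1][c:5](C)[o:7]1`. The step drawn here, read from left to right, is a ring closure of an N-acyl nitrile imine to a 1,3,4-oxadiazole. Reactant and product are isomers: one open-chain molecule goes in, one ring comes out, and no atom enters or leaves. Read from the methyl end, the reactant has a methyl group on C5, and C5 is triply bonded to N1. N1 carries the formal positive charge and is singly bonded to N2, which carries the formal negative charge. The two formal charges stand on neighbouring atoms, and the net charge of the molecule is zero. N2 is singly bonded to C8, the carbonyl carbon. C8 has its double bond to O7 and also bears a methoxy group. The atoms C5 and O7 stand at the two ends of the chain C5, N1, N2, C8, O7, and as drawn in the reactant they share no bond. The product is a five-membered ring of two carbons, two nitrogens and one oxygen, and it carries no formal charges. C5-O7 is the new bond that closes this ring. C8-O7 drops to a single bond, N2-C8 gains double-bond character, and C5-N1 ceases to be a triple bond. In the ring, C5 bears the methyl group and C8 the methoxy group. Geometries from B3LYP-D3(BJ)/def2-SVP; on them electronic energies in the gas phase, barriers from the reactant at its lowest located minimum. From B3LYP/def2-SVP to B3LYP-D3(BJ)/def2-SVP this step's barrier goes from 12.9 kcal/mol to 11.8 kcal/mol: by -1.1 kcal/mol. The class's own record, 44 steps computed alike: a median move of -1.2 kcal/mol, eight of ten from -1.3 kcal/mol to -0.9 kcal/mol: this step lies inside that span. For a next step of this class computed alike: add the class's median to the barrier at B3LYP/def2-SVP and allow for 0.3 kcal/mol: so near the sum came to the barrier at B3LYP-D3(BJ)/def2-SVP in eight of ten or more of these steps. Held against this step: the sum, 11.7 kcal/mol, lies 0.1 kcal/mol from the barrier at B3LYP-D3(BJ)/def2-SVP, 11.8 kcal/mol: inside the allowance.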